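`C[Si](C)(C)[N:5]=[N+:7]=[N-:1].C[C:2](C#N)=[CH2:6]`

Start with what sits on the reacting atoms in the step as drawn, with a trimethylsilyl group on N5 and a methyl group and a cyano group on C2: `C[Si](C)(C)[N:5]=[N+:7]=[N-:1].C[C:2](C#N)=[CH2:6]>>C[Si](C)(C)[N:5]1[N:7]=[N:1][CH2:6][C@@:2]1(C)C#N`. The step drawn here, read from left to right, is a 1,3-dipolar cycloaddition of an azide to an alkene. The azide is trimethylsilyl azide, a chain of three nitrogens, N5, N7 and N1, with silicon attached to N5. As drawn, N5 is double-bonded to N7, and N7 is double-bonded to N1. N7 has a formal plus charge, and the terminal nitrogen N1 has a formal minus charge. The alkene is methacrylonitrile, with C2 and C6 joined by a double bond. C2 has no hydrogen: its other two substituents are the methyl group and the cyano group, and the cyano carbon is attached directly to C2. C6 is a bare methylene carbon with two hydrogens and nothing else.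

Two bonds form between the two molecules. The silicon-bearing nitrogen meets the substituted alkene carbon, and N5-C2 forms. The terminal nitrogen meets the methylene carbon, and N1-C6 forms. C2-C6 drops to a single bond, and N5-N7 drops to a single bond. The silicon-nitrogen bond and the triple bond of the cyano group stay as drawn.

New in the product is a five-membered ring of N5, N7, N1, C6 and C2, with a double bond between N7 and N1 and with no formal charges. In that ring, N5 bears the trimethylsilyl group, and its neighbour C2 is a stereocentre bearing the methyl and cyano groups.

Counted from the separated molecules; in this class two molecules meet at the saddle point; all at B3LYP-D3(BJ)/def2-SVP in the gas phase, the geometries and harmonic frequencies too. Zero-point energy is what a molecule's vibrations keep at absolute zero; a barrier takes in its change from starting point to saddle point. 14.4 kcal/mol in electronic energy, 15.6 kcal/mol with zero-point energy: a correction of +1.2 kcal/mol. In the 470 reactions counted for this class the median correction is +1.1 kcal/mol, four in five from +0.9 kcal/mol to +1.4 kcal/mol. Among these reactions a correction of +1.1 kcal/mol brought the electronic barrier to the one with zero-point energy, within a margin of 0.3 kcal/mol, in at least four cases in five. This reaction's own sum, 15.5 kcal/mol, misses the computed 15.6 kcal/mol by 0.1 kcal/mol: inside the margin.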